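Let us put the step on the board and read it: `C/[N+:2]([CH2-:7])=[CH:6]/[C:5](C)=O.C/[CH:3]=[CH:4]\C=O>>C[N:2]1[CH2:7][C@H:3](C)[C@H:4](C=O)[C@@H:6]1[C:5](C)=O`. On the left stands `[CH2-:7]/[N+:2](C)=[CH:6]\[C:5](C)=O`. N2 carries a methyl group and the formal positive charge, and it sits between two carbons. C7 is a methylene end with the formal negative charge. C6 carries one hydrogen and an acetyl group, and C5 is the carbonyl carbon of that acetyl group. Beside it stands `C/[CH:3]=[CH:4]\C=O`. C3 carries a methyl group, C4 carries a formyl group, and a double bond joins the two.

The step drawn here, read from left to right, is a 1,3-dipolar cycloaddition of an azomethine ylide to an alkene.

Now the bookkeeping on the drawing. Two bonds form, C6-C4 and C7-C3, and C4-C3 and N2-C6 each drop to a single bond. The carbon with the acetyl group becomes bonded to the carbon with the formyl group, and the methylene end becomes bonded to the carbon with the methyl group. The product as drawn is a five-membered ring with one nitrogen in it, and that nitrogen keeps its methyl group. The transition state on this path has the exo shape, with the formyl group as the reference group.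

We walk along the path from the reactant end and keep our eyes on C6-C4 and C7-C3. For this walk, unless something else is named, an energy here is an electronic energy at B3LYP-D3(BJ)/def2-SVP in the gas phase and a barrier is counted from the complex of the two partners. The bond orders are of Wiberg's kind, in the IAO basis.

We put our finger on the pairs C6 and C4, C7 and C3. 3% of the way along the stretch of the path in which the bonds change, the electronic energy at B3LYP-D3(BJ)/def2-SVP in the gas phase lies 2.1 kcal/mol above the complex of the two partners; C6-C4 measures 2.93 Å (bond order 0.04), C7-C3 measures 2.67 Å (0.09).

With those two pairs in view, where does the transition state lie? The transition state is reached at 31% of the stretch of the path in which the bonds change. And how high does it stand? The calculation gives a 5.5 kcal/mol barrier above the complex of the two partners, in electronic energy at B3LYP-D3(BJ)/def2-SVP in the gas phase. Beside it comes an 8.4 kcal/mol barrier above the complex of the two partners, in electronic energy at ωB97M-V/def2-TZVP//B3LYP-D3(BJ)/def2-SVP in the gas phase.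

How far have C6-C4 and C7-C3 come at that saddle point? Early or late is judged here by the bond orders: on average the two forming bonds have come 27% of their way at the transition state (early under 40%, late over 60%), which makes it early; the place on the way, in per cent of the stretch, is a second measure.

Do C6-C4 and C7-C3 change together or one after the other? Along the path C6-C4 lags behind C7-C3. Taking each bond on its own, C7-C3 is half changed at 38% of the stretch of the path in which the bonds change, and C6-C4 is half changed at 70% of that stretch. The path has a single stage.

Now we return to the pairs C6 and C4, C7 and C3, at a second point. 75% of the way along the stretch of the path in which the bonds change, the electronic energy at B3LYP-D3(BJ)/def2-SVP in the gas phase lies 12.2 kcal/mol below the complex of the two partners; C6-C4 measures 2.15 Å (bond order 0.54), C7-C3 measures 1.60 Å (0.92).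

The path goes on beyond the point at 75% of that stretch: the energy there is still 22.1 kcal/mol above the minimum at the product end of the path. The step as a whole comes to a -34.3 kcal/mol reaction energy between the minima at the two ends of the path, in electronic energy at B3LYP-D3(BJ)/def2-SVP in the gas phase. For steps of this kind the more reliable ωB97M-V/def2-TZVP puts the reaction energy about 9 kcal/mol lower than B3LYP-D3(BJ)/def2-SVP does, which would make it about -43 kcal/mol for this step.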